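What exactly changes, bond by bond, when this ring opens?

Start with the drawing and the groups on it: `c1ccc([C@H:6]2[CH:8]=[CH:3][O:4]2)nc1>>c1ccc(/[CH:6]=[CH:8]/[CH:3]=[O:4])nc1`. As drawn, from left to right, this step is a four-electron ring opening of a 2H-oxete.

On the left, C6 is the saturated ring carbon. It carries one hydrogen and a pyridine ring, joined through the carbon next to the pyridine nitrogen, and it is drawn as a stereocentre. The reactant has a four-membered ring of O4, C3, C8 and C6. C3 and C8 each carry one hydrogen and share the ring's double bond, while O4 bridges C3 and C6.

Now follow the bonds. O4-C6 breaks. O4-C3 rises to a double bond. C3-C8 drops to a single bond. C8-C6 rises to a double bond. The product on the right is an open-chain aldehyde with C3 as its carbonyl carbon. Its C8-C6 double bond is drawn trans, with the pyridine ring on C6 opposite C3 on C8.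

All barriers rest on electronic energies from B3LYP-D3(BJ)/def2-SVP; barriers are heights above the reactant at its lowest located minimum; no structure was relaxed in a solvent model: each such model acts on the gas-phase geometries as they are. This step's barrier is 19.6 kcal/mol in the gas phase and 17.4 kcal/mol in a conductor-like polarizable continuum model of acetonitrile; that makes a shift of -2.2 kcal/mol. Among the steps counted for the class, 318 in all, the median shift of the barrier is -1.7 kcal/mol; eight of ten lie between -2.4 kcal/mol and -0.8 kcal/mol; this step is one of the counted; it lies within that span. If a further step of this class is in question, the barrier in the conductor-like model of acetonitrile is estimated as the one in the gas phase less 1.7 kcal/mol, plus or minus 0.9 kcal/mol, the span's greatest distance from the median; what the margin covers is the shift's spread among the counted steps, not a model's error; the margin of this class is larger than half of its median shift (0.9 kcal/mol against 1.7 kcal/mol): in eight of ten counted steps the barrier shifts the same way, by -2.4 kcal/mol at one end and -0.8 kcal/mol at the other. Carried out on this step, the rule gives 19.6 kcal/mol less 1.7 kcal/mol, that is 17.9 kcal/mol, beside 17.4 kcal/mol computed in the conductor-like model of acetonitrile, and that leaves 0.5 kcal/mol, inside the margin; without the 1.7 kcal/mol of the rule the gap is 2.2 kcal/mol.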